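What bonds change in the step `c1cc(Cl)c(OC[CH:2]=[CH2:6])[c:5]c1N1CCN(CC1)S(=O)(=O)c1ccc(cc1)-c1[nH]c2c(n1)[nH]c(=O)n(CCC)c2=O>>C1N(CCN(C1)S(=O)(=O)c1ccc(-c2[nH]c3c([nH]c(n(CCC)c3=O)=O)n2)cc1)c1ccc(Cl)c2OC[C@H:2]([CH2:6])[c:5]12`, what does its transition state look like, and how high is its barrier?

C5 is the radical carbon of the aryl ring. It sits between the ring carbon bearing the piperazine nitrogen and the ring carbon bearing the allyloxy oxygen, and the chlorine stands on the next ring carbon beyond that oxygen. C2 is the inner alkene carbon, joined to the methylene group on the oxygen, and C6 is the terminal alkene carbon. The other piperazine nitrogen carries the sulfonyl group.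

The drawing shows an attack of an aryl radical on an allyl group that closes a five-membered ring.

C2-C5 forms and C6-C2 turns into a single bond, which leaves the unpaired electron of the product on C6. No bond breaks as drawn.

How far apart are C2 and C5 at the saddle point, and how much has the double bond stretched there? The calculation gives C2-C5 measuring 2.29 Å at the saddle point, beside C6-C2 measuring 1.35 Å at the saddle point. What do the same atom pairs show in the reactant and the product? The alkene carbons show C6-C2 measuring 1.32 Å at the reactant end, and a C6-C2 distance of 1.48 Å in the path's last minimum completes that pair. The new ring bond shows C2-C5 at 1.54 Å at the path's product end.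

How high does the barrier lie? The neural network potential OrbMol v2 supplied both geometries and energies. For the energies, barriers start from the reactant-side minimum, as gas-phase electronic energy. The step has a barrier of 3.5 kcal/mol. And where does it finish? The step comes out with a -29.2 kcal/mol reaction energy from the first minimum to the last. The barrier is that of one starting conformer. The potential was trained to match ωB97M-V in def2-TZVPD.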